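`C=[C:9]([C:8](=O)O)[C:1](N)=[O:6]`

Four atoms make up the ring in which the bonds change at the saddle point: C9, C8, O6 and C1. In the reactant `C=[C:9]([C:8](=O)O)[C:1](N)=[O:6]`, C9 is the substituted carbon of a terminal alkene and carries two carbonyl groups, the carboxylic acid carbon C8 and the amide carbon C1, whose carbonyl oxygen is O6. In the product `C=[C:9]=[C:1](N)[O:6][C:8](=O)O`, the carboxyl carbon has left C9 and is attached to O6. The drawn structures give the bookkeeping: C8-O6 forms and C8-C9 breaks, while C1-O6 drops to a single bond and C1-C9 rises to a double bond. C9 keeps its double bond to the methylene end, and the product therefore holds an allene unit, with C1 bearing both the amino group and the new carbonate-type oxygen. The whole step is `C=[C:9]([C:8](=O)O)[C:1](N)=[O:6]>>C=[C:9]=[C:1](N)[O:6][C:8](=O)O`.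

The saddle point and the minima on both sides of it were optimised at B3LYP-D3(BJ)/def2-SVP; each other level enters as a single point on those geometries. Two questions are open for this case. How high is the barrier for moving a carboxyl group from carbon to oxygen through this ring? And how far does the number differ from one level to the next?

One convention comes before the energies: unless something else is named, an energy here is an electronic energy at B3LYP-D3(BJ)/def2-SVP in the gas phase, and a barrier is counted from the minimum at the reactant end of the path. For the migration of C8, the barrier in electronic energy above the minimum at the reactant end of the path in the gas phase, always with the saddle point and the minima on both sides as optimised at B3LYP-D3(BJ)/def2-SVP, comes to 67.8 kcal/mol at B3LYP-D3(BJ)/def2-SVP, 67.1 kcal/mol at B3LYP/def2-SVP and 68.7 kcal/mol at ωB97M-V/def2-TZVP.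

The reaction energies are a separate matter. At the geometry's own level, the path ends with a reaction energy in electronic energy between the minima at the two ends of the path at B3LYP-D3(BJ)/def2-SVP in the gas phase that comes to 41.7 kcal/mol. Leaving the dispersion term out yields a reaction energy in electronic energy between the minima at the two ends of the path at B3LYP/def2-SVP//B3LYP-D3(BJ)/def2-SVP in the gas phase that comes to 40.5 kcal/mol. The third level returns a reaction energy in electronic energy between the minima at the two ends of the path at ωB97M-V/def2-TZVP//B3LYP-D3(BJ)/def2-SVP in the gas phase that comes to 41.4 kcal/mol.

What remains is each shift of the barrier against the geometry's own level, taken in the same order. As for the dispersion term, at B3LYP-D3(BJ)/def2-SVP, in electronic energy, the D3(BJ) dispersion term moves the barrier, counted from the minimum at the reactant end of the path, by 0.7 kcal/mol, which counts as about the same. As for the third level, in electronic energy in the gas phase, the change from B3LYP-D3(BJ)/def2-SVP to ωB97M-V/def2-TZVP//B3LYP-D3(BJ)/def2-SVP moves the barrier, counted from the minimum at the reactant end of the path, by 0.9 kcal/mol, which counts as about the same.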